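In the step `CCOC(=O)N1CCC2(CC1)C[C:6](=[O:7])[C@H](C)O2.[MnH:4]<-1<-2(<-[C-]#[O+])(<-[C-]#[O+])<-[P:3](CC[NH:8]2CC[P:5]1(C(C)C)C(C)C)(C(C)C)C(C)C>>CCOC(=O)N1CCC2(CC1)C[C@@H:6]([O-:7])[C@H](C)O2.[Mn+:4]<-1<-2(<-[C-]#[O+])(<-[P:5](C(C)C)(C(C)C)CC[NH:8]1CC[P:3]2(C(C)C)C(C)C)<-[C-]#[O+]`, as the drawing has it, C6-H4 forms while Mn4-H4 breaks. The drawing shows a hydride transfer from manganese to a carbonyl carbon, which gives an ion pair. The drawing gives two partners. One is a manganese complex in which H4 sits on Mn4 and H8 sits on the amine nitrogen N8, itself bonded to Mn4. The other is a ketone: C6 carries O7 and lies in a five-membered ring with one ring oxygen, beside a carbon that bears a methyl group. That ring shares its spiro carbon with a six-membered ring whose nitrogen carries an ethyl carbamate. A neural network potential named OrbMol v2 yielded both energies and geometries.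

In the starting complex Mn4 holds two carbon monoxide ligands and an amine pincer with two diisopropylphosphino arms. Ethylene bridges join N8 to P3 and to P5. In the drawn end, O7 carries a negative charge and Mn4 a positive one, while C6 has become a stereocentre bearing O7, the former H4 and two ring carbons. H8 stays on N8 throughout the drawing, and the carbamate, the spiro carbon and the methyl-bearing carbon take no part in the change.

The drawing leaves several matters open. Where does H4 stand at the saddle point? Does the N8-H8 group take part in the transfer? What holds the charged partners together afterwards? Does H4 lose all contact with the metal?

At the start the two molecules form one complex. No bond lengths are given for the start and the end, as too few were checked. The complex was taken as a singlet at all three points.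

Mn4-H4 is 1.74 Å at the saddle point, and C6-H4 is 1.70 Å in the transition structure. The angle Mn4-H4-C6 is 148° at the saddle. O7-C6 is 1.24 Å at the saddle. On the amine side, O7···H8 stands at 1.97 Å at the saddle point, and at the transition state N8-H8 is 1.03 Å. The pincer keeps all its donor atoms on the metal. Mn4-N8 is 2.15 Å at the saddle. Mn4-P5 stands at 2.30 Å in the transition structure, and Mn4-P3 is 2.29 Å at the saddle.

The step ends at an ion pair, in which O7 is held by H8 on N8. The drawing omits it, but at the end H4 is still held by Mn4 as well.

The energies complete the walk. OrbMol v2 imitates ωB97M-V/def2-TZVPD, and a small network trained at that level on like steps corrected the electronic energies. Electronic energies include no zero-point energy, while a hydrogen moves in this step. Barriers count from the starting form, in gas-phase electronic energy. The step requires a climb of 11.9 kcal/mol to the saddle point. The start is one located arrangement of the partners, in one conformer, which need not be the lowest. The end lies 4.9 kcal/mol above the start, leaving 7.0 kcal/mol for the reverse step. The earlier and later steps of the cycle were left out.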